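The one bond that has to break in `C[Si](C)(C)[C@H:4]1[C:8](=O)[CH:6]=[C:2]1c1ccco1>>C[Si](C)(C)/[CH:4]=[C:2](/c1ccco1)[CH:6]=[C:8]=O` is C8-C4, and the drawing marks none that forms. The reactant is a four-membered carbon ring. C8 carries the carbonyl oxygen, C4 carries the trimethylsilyl group and a hydrogen, and C2 carries the furan ring. C2 and C6 are joined by the double bond of the four-membered ring. Other drawn bonds change in the same step: C8-C6 rises to a double bond, C2-C4 rises to a double bond, and C6-C2 drops to a single bond. The open product is a chain running from C4 through C2 and C6 to C8, and C8 ends with double bonds to its oxygen and to C6.

The step drawn here, read from left to right, is an electrocyclic ring opening of a cyclobutenone to a vinylketene.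

The saddle point of this step and the minima on both sides were optimised at B3LYP-D3(BJ)/def2-SVP in the gas phase, and each other level here is a single point on those geometries. How high is the barrier at the geometry's own level? What does each other level do to it? And where does the reaction energy stand? Energies are given in electronic energy at B3LYP-D3(BJ)/def2-SVP in the gas phase, unless something else is named, and a barrier is counted from the reactant at its lowest located minimum.

The shifts come ahead of the barriers themselves. Begin with the dispersion term. At B3LYP-D3(BJ)/def2-SVP, in electronic energy, the D3(BJ) dispersion term moves the barrier, counted from the reactant at its lowest located minimum, by 0.6 kcal/mol, which counts as about the same. With the basis set changed as well, in electronic energy in the gas phase, the change from B3LYP-D3(BJ)/def2-SVP to B3LYP/6-31G(d)//B3LYP-D3(BJ)/def2-SVP moves the barrier, counted from the reactant at its lowest located minimum, by 0.6 kcal/mol, which counts as about the same. Three levels remain, and they share a functional with one another. For the first of these, in electronic energy in the gas phase, the change from B3LYP-D3(BJ)/def2-SVP to M06-2X/6-31G(d)//B3LYP-D3(BJ)/def2-SVP raises the barrier, counted from the reactant at its lowest located minimum, by 3.2 kcal/mol. For the second, in electronic energy in the gas phase, the change from B3LYP-D3(BJ)/def2-SVP to M06-2X/6-311+G(d,p)//B3LYP-D3(BJ)/def2-SVP raises the barrier, counted from the reactant at its lowest located minimum, by 1.9 kcal/mol. For the third, in electronic energy in the gas phase, the change from B3LYP-D3(BJ)/def2-SVP to M06-2X/def2-TZVP//B3LYP-D3(BJ)/def2-SVP raises the barrier, counted from the reactant at its lowest located minimum, by 1.1 kcal/mol.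

Now the barriers themselves, in the same order, with the geometry's own level at the head. Opening the ring costs, in the calculation, a barrier in electronic energy above the reactant at its lowest located minimum at B3LYP-D3(BJ)/def2-SVP in the gas phase that comes to 22.2 kcal/mol. Next in the order, the step has a barrier in electronic energy above the reactant at its lowest located minimum at B3LYP/def2-SVP//B3LYP-D3(BJ)/def2-SVP in the gas phase that comes to 22.8 kcal/mol. The single point after that yields a barrier in electronic energy above the reactant at its lowest located minimum at B3LYP/6-31G(d)//B3LYP-D3(BJ)/def2-SVP in the gas phase that comes to 22.8 kcal/mol. The first of the three remaining levels gives the step a barrier in electronic energy above the reactant at its lowest located minimum at M06-2X/6-31G(d)//B3LYP-D3(BJ)/def2-SVP in the gas phase that comes to 25.4 kcal/mol. The second brings a barrier in electronic energy above the reactant at its lowest located minimum at M06-2X/6-311+G(d,p)//B3LYP-D3(BJ)/def2-SVP in the gas phase that comes to 24.1 kcal/mol. The third closes the series with a barrier in electronic energy above the reactant at its lowest located minimum at M06-2X/def2-TZVP//B3LYP-D3(BJ)/def2-SVP in the gas phase that comes to 23.3 kcal/mol.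

What separates the two ends of the path, the closed ring and the open chain? Taken in the same order again, the geometry's own level assigns the step a reaction energy in electronic energy between the separate, relaxed molecules of the two sides at B3LYP-D3(BJ)/def2-SVP in the gas phase that comes to 1.2 kcal/mol. Next comes a reaction energy in electronic energy between the separate, relaxed molecules of the two sides at B3LYP/def2-SVP//B3LYP-D3(BJ)/def2-SVP in the gas phase that comes to 0.7 kcal/mol. After it stands a reaction energy in electronic energy between the separate, relaxed molecules of the two sides at B3LYP/6-31G(d)//B3LYP-D3(BJ)/def2-SVP in the gas phase that comes to 1.9 kcal/mol. The computed step then carries a reaction energy in electronic energy between the separate, relaxed molecules of the two sides at M06-2X/6-31G(d)//B3LYP-D3(BJ)/def2-SVP in the gas phase that comes to 3.1 kcal/mol. Then comes a reaction energy in electronic energy between the separate, relaxed molecules of the two sides at M06-2X/6-311+G(d,p)//B3LYP-D3(BJ)/def2-SVP in the gas phase that comes to 1.3 kcal/mol. The series ends with a reaction energy in electronic energy between the separate, relaxed molecules of the two sides at M06-2X/def2-TZVP//B3LYP-D3(BJ)/def2-SVP in the gas phase that comes to 0.0 kcal/mol.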